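The bonds that have to be made and broken can be read from the labelled reaction `CC(=O)O[C:9]1=[CH:8][CH2:3][C:6](=O)[O:1][C@H:7]1C>>CC(=O)O/[C:9]([CH:8]=[CH2:3])=[CH:7]/C.O=[C:6]=[O:1]`. Two bonds break: C3-C6, which joins the ring methylene carbon to the ring carbonyl carbon, and C7-O1, which joins the ring oxygen to the carbon that bears the methyl group. No bond forms between atoms that start apart. Four bonds already present change their order instead. C3-C8 rises to a double bond. C9-C7 rises to a double bond. O1-C6 rises to a double bond. C8-C9 drops to a single bond.

The reactant `CC(=O)O[C:9]1=[CH:8][CH2:3][C:6](=O)[O:1][C@H:7]1C` is a cyclic ester, a six-membered ring that runs C9, C8, C3, C6, O1, C7 and back to C9. C9 carries the acetoxy group and is drawn with a double bond to C8. C3 is the methylene group between C8 and C6, and C6 carries the carbonyl oxygen outside the ring. C7 carries a hydrogen and the methyl group, and it is a stereocentre as drawn. Every ring atom stands on the list of changes above. The piece that leaves is C6 with O1 and the carbonyl oxygen, which is carbon dioxide, `O=C=O`. The four carbons C3, C8, C9 and C7 stay behind as the open-chain diene `[CH2:3]=[CH:8]/[C:9](=[CH:7]\C)OC(C)=O`. It ends in a methylene group at C3, keeps the acetoxy group on C9 and keeps the methyl group on C7. Its C9-C7 double bond is drawn with a defined geometry, and every species is drawn neutral.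

Energies are electronic, at B3LYP-D3(BJ)/def2-SVP; the barrier is counted from the minimum at the reactant end of the path; each number in a solvent rests on single points at the gas-phase geometries and is set against the gas phase; 0.5 kcal/mol or less counts as about the same. For the loss of carbon dioxide from the ring, the calculation gives a barrier of 41.5 kcal/mol in the gas phase. In the conductor-like model acetonitrile lowers the barrier by 2.6 kcal/mol and toluene lowers it by 1.4 kcal/mol. In SMD acetonitrile lowers the barrier by 2.1 kcal/mol and toluene lowers it by 1.0 kcal/mol. The conductor-like model and SMD lie within 0.5 kcal/mol of each other in the barrier, for each solvent. Charges are IAO charges. The labelled atoms are, as drawn, the ring atoms C9, C8, C3, C6, O1 and C7: C3-C6 and C7-O1 break at them, and C3-C8, C9-C7, O1-C6 and C8-C9 change their order. Signs aside, the labelled atoms bear about as much charge at the transition state as at the reactant end of the path. Take 100 steps computed alike whose labelled atoms bear about as much charge, signs aside, at the transition state: acetonitrile in the conductor-like model lowers the barrier in 51 of them, leaves it about the same in 33 and raises it in 16; this step is among the 51 with the lower barrier; in SMD acetonitrile lowers this step's barrier.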